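In `O=[N+]([O-])c1ccc(/[CH:8]=[CH:1]/[CH2:5][SiH3:6])cc1>>O=[N+]([O-])c1ccc([C@H:8]([CH:1]=[CH2:5])[SiH3:6])cc1`, does silicon let go of its old carbon before it has a grip on the new one?

The step drawn here, read from left to right, is a 1,3-silyl shift of an allylsilane.

Look at the left side. The silyl group sits on C5, a methylene carbon. C5 is joined by a single bond to C1, and C1 is double-bonded to C8, which carries the benzene ring with its nitro group in the para position. On the right, Si6 stands on C8, and the double bond runs between C1 and C5. Reading across, Si6-C8 forms and Si6-C5 breaks. C5-C1 rises to a double bond, and C1-C8 drops to a single bond. The ring and the nitro group keep all their bonds as drawn.

How far does silicon stand from each carbon at the saddle point? The two ends of the path show Si6-C5 measuring 1.91 Å at the reactant end of the path and Si6-C8 measuring 1.92 Å at the product end of the path. The optimised saddle point between them has a single imaginary frequency of 328i cm-1. Which carbon is nearer to silicon there? Si6-C8 at the transition state, 2.36 Å, is shorter than Si6-C5, 2.44 Å.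

Distance alone leaves open how much of each bond is present. By bond order is meant the Wiberg bond order in the IAO basis, by charge the IAO charge, at B3LYP-D3(BJ)/def2-SVP. The calculation finds Si6-C8 with a bond order of 0.23 at the transition state and Si6-C5 with a bond order of 0.20. And the carbon chain beneath the silicon? It carries C5-C1 with a bond order of 1.36 and C1-C8 with a bond order of 1.19.

How far has each silicon bond come? Si6-C5 has covered 81% of the way to its product bond order, while Si6-C8 has covered 25% of the way to its product bond order. That settles the opening question: along the path Si6-C8 lags behind Si6-C5. Does anything stop partway? Along the path the bonds change in one stage. And where between the two ends does the saddle point lie? The two forming and breaking bonds have made 53% of their change in bond order on average at the transition state, and this is a central transition state.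

What happens to the charge on the two carbons that trade the silicon? The old carbon starts from a charge of -0.51 e on C5 at the reactant end of the path and arrives at a charge of -0.38 e on C5 at the transition state. The new carbon starts from a charge of -0.16 e on C8 at the reactant end of the path and arrives at a charge of -0.27 e on C8 at the transition state.

That leaves the cost of the trip. Energies are given in electronic energy at ωB97M-V/def2-TZVP//B3LYP-D3(BJ)/def2-SVP in the gas phase, unless something else is named, and a barrier is counted from the reactant at its lowest located minimum. The calculation gives a 46.5 kcal/mol barrier in electronic energy above the reactant at its lowest located minimum at ωB97M-V/def2-TZVP//B3LYP-D3(BJ)/def2-SVP in the gas phase. Where does the step end? The two sides stand apart by a reaction energy of 4.6 kcal/mol in electronic energy between the separate, relaxed molecules of the two sides at ωB97M-V/def2-TZVP//B3LYP-D3(BJ)/def2-SVP in the gas phase.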